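Question: how does the computed barrier of each of two fragmentations come out in five kinds of energy, from the electronic energy to the free energy, and where do the two stand relative to each other at the end?

The starting structures are `C#[C:2][C:11](=C)[N:12]=[CH2:10]` for the first reaction and `[H]/N=[CH:7]\[C:8](=C)[C:5](=O)[NH:9]N` for the second reaction.

The molecule of the first reaction is an open chain of carbon and nitrogen atoms built around C11. C11 carries three things: an ethynyl group attached through C2, a terminal methylene group held by a double bond, and the nitrogen N12 held by a single bond. N12 is doubly bonded to a further methylene carbon, C10, and H10 is one of the two hydrogens on C10. The products are `C=[C:11]=[N+:12]=[CH-:10]` and `C#[CH:2]`. C10-H10 breaks, C11-C2 breaks, and C2-H10 forms. C11-N12 rises to a double bond. H10 passes from C10 to C2, and the ethynyl group departs from C11 with it as ethyne. What stays is a chain of four atoms joined by three cumulated double bonds. In it N12 bears a formal positive charge, and C10, now with one hydrogen, bears a formal negative charge. Neither charge is drawn in the starting molecule.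

The molecule of the second reaction is an open chain too, built around C8. C8 carries a terminal methylene group held by a double bond, the imine carbon C7, whose nitrogen bears a hydrogen, and the carbonyl carbon C5. C5 is doubly bonded to oxygen and singly bonded to N9, and N9 bears one hydrogen and an amino group. The products are `C=[C:8]=[C:5]=O` and `[H]/N=[CH:7]\[NH:9]N`. N9-C7 forms, C8-C7 breaks, and N9-C5 breaks. C5-C8 rises to a double bond. N9 passes from C5 to C7 and keeps its hydrogen and its amino group on the way, while C7 is cut off from C8. At the transition state the reacting atoms C7, C8, C5 and N9 form a ring of four atoms. One product is a chain of three carbons and an oxygen joined by three cumulated double bonds, drawn with no formal charge. The other holds the imine carbon C7 bonded to N9, a link that the starting molecule does not have.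

Where are the two alike in the drawings? In each, two bonds break and one forms. In each, a central carbon with a methylene group gives up one singly bonded neighbour, its other single bond turns into a double bond, and a cumulated chain of four atoms is left. Where are they unlike? What changes place is a hydrogen atom in one case and a nitrogen atom with its substituents in the other. Formal charges appear in one cumulated chain and are absent in the other. Oxygen is present in one starting molecule alone, and the count of nitrogen atoms is one against three. Read off the lists of changing bonds, one or more of the bonds that form or break in the first reaction end at a hydrogen atom, in the second reaction none does; both start from one molecule and end as more than one.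

How high is each barrier, and what does each further term do to it?

The level is ωB97M-V/def2-TZVP on geometries from B3LYP-D3(BJ)/def2-SVP in the gas phase throughout; each barrier is counted from the minimum at the reactant end of the path. Zero-point and thermal terms come from the frequencies at B3LYP-D3(BJ)/def2-SVP, at 298.15 K. The barrier of the first reaction, kind by kind, in kcal/mol: 82.9 (electronic energy), 79.0 (with zero-point energy), 79.3 (enthalpy), 78.8 (free energy, harmonic, 1 atm), 78.8 (free energy, low modes after Grimme, 1 M). For the second reaction, in kcal/mol: 82.4 in electronic energy, 79.9 with zero-point energy, 79.6 as an enthalpy, 80.6 as a free energy (harmonic, 1 atm), 80.4 as a free energy (low modes after Grimme, 1 M).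

What does zero-point energy do in each case? In the calculation, adding zero-point energy moves the first reaction's barrier by -3.9 kcal/mol and the second reaction's by -2.5 kcal/mol: the first reaction's step is the lower by 1.4 kcal/mol. Which of the steps from one kind of energy to the next weighs heaviest? Going through them one by one, in both reactions the step that moves the barrier most is zero-point energy: -3.9 kcal/mol in the first, -2.5 kcal/mol in the second. Next in line, from enthalpy to free energy (harmonic, 1 atm) the second reaction's barrier shifts by +1.0 kcal/mol and the first reaction's by -0.5 kcal/mol; 1.5 kcal/mol lies between the two steps, and the higher one is the second reaction's. What does the change of standard state add?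

From 1 atm to 1 M neither free-energy barrier moves: in each reaction one species becomes one saddle point.

Where do the two barriers stand relative to each other at the two ends of the series? Set side by side, the two barriers, within 1.0 kcal/mol of each other in electronic energy, lie 1.6 kcal/mol apart in free energy (low modes after Grimme, 1 M), the second reaction's the higher. How does this pair stand among pairs of its kind? Here the zero-point step is the lower where a hydrogen is among the atoms whose bonds form or break, as in 82 of 100 pairs of this kind.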